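The forecaster's first thought on seeing `[CH3:1]CC(N)N` and `O=[C:4]=[O:8]` side by side was that a carbon dioxide would have to be wedged into a plain methyl carbon-hydrogen bond. What the drawn structures say, in my own reading: C1-C4 forms, O8-H1 forms and C1-H1 breaks, and the product is the single molecule `NC(N)CCC(=O)O`. The labelled version, for later: `NC(N)C[CH3:1].O=[C:4]=[O:8]>>NC(N)C[CH2:1][C:4](=O)[OH:8]`. The reacting atoms C1, H1, O8 and C4 make a ring of four atoms at the transition state.

On the barrier, the forecaster reasoned that a four-centre exchange of this kind should have poor orbital overlap. It reasoned that the carbon dioxide would have to bend away from linear, and that this bending should cost energy of its own. The forecaster thought the methyl carbon-hydrogen bond would be hard to break and not acidic. The two amino groups were expected to give the reacting carbon next to no electronic help, because the forecaster judged them too remote from it. The forecaster assumed that the two sides would lie close in energy, so that the barrier should be almost purely intrinsic.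

On the geometry, the forecaster pictured the hydrogen as substantially handed over while the new carbon-carbon contact would still be long. It reasoned that the reacting carbon should have to swing its hybrid orbital from the hydrogen toward the incoming carbon. The hydrogen was expected to be roughly shared, leaning toward oxygen. From the bent carbon dioxide, the partly moved hydrogen and the partly made carbon-carbon bond, the forecaster concluded that the transition state should be central.

The RGD1 data set gives the saddle point and the energies: electronic energies at B3LYP-D3/TZVP in the gas phase, each side as the set optimised it, each molecule on its own. Ours, on the set's geometries, are the bond orders (Wiberg, IAO basis) and the IAO charges, at B3LYP-D3(BJ)/def2-SVP. The set assigned the saddle point to this reaction with a trained classifier, and it reports no path followed from it at a DFT level.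

Geometry comes up front in these notes. The optimised saddle point has C1-C4 measuring 1.88 Å at the transition state. On that carbon-carbon distance: the forecast of 2.00 Å for C1-C4 was 0.12 Å too long, which counts as a hit. For the hydrogen's new partner, the same structure shows O8-H1 measuring 1.33 Å. The forecast of 1.25 Å for O8-H1 was 0.08 Å too short, which counts as a hit. The breaking bond is there too, with C1-H1 measuring 1.35 Å.

Next, the bond orders, bond by bond. C1-C4 stands at 50% of its change in bond order, and O8-H1 stands at 33% of its change in bond order. C1-H1 stands at 64% of its change in bond order. Worth noting for the hydrogen's two bonds: at the transition state, O8-H1 is less advanced than C1-H1. On average the three forming and breaking bonds stand at 49% of their change in bond order at the transition state. Now the look of the saddle point as a whole. The blind forecast that the transition state would be central holds: the saddle point is central.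

Energies to close. The calculation gives a reaction energy of 4.9 kcal/mol. For the back reaction there is a reverse barrier above the product that comes to 74.4 kcal/mol. In the forward direction the climb comes out as a 79.3 kcal/mol barrier above the separate reactants. Against this number, the blind forecast of 82.0 kcal/mol for the barrier was 2.7 kcal/mol too high.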